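Here is the step, `[H]/[O+]=[C-:6]\[CH:9]=[C:7]=[O:1].[CH4:4]>>O/[C:6](=[CH:9]/[CH:7]=[O:1])[CH3:4]`: how high is its barrier, and what does its transition state look like?

The forecaster thought of a carbene at C6 inserting into the C4-H4 bond of methane. H4 would be handed on to C7 while C4 would attach to C6. The forecaster reasoned that the hydroxy group on C6 would tame the carbene by feeding its empty orbital. The forecaster reasoned that the ketene end would also draw on the filled lone pair. Methane should offer only a strong, nonpolar bond with no directing group. The forecaster expected such a tamed carbene to have a harder task than bare methylene. It reasoned that the barrier would still stay clear of what a radical-type abstraction would need. Relaying the hydrogen to C7 should add a further cost. At the transition state, the forecaster pictured C4-C6 as already well on its way. The C4-H4 bond should be only partly broken, and C7-H4 should still be long. With one bond partly made and the hydrogen in transit, the forecaster concluded that the transition state would be central.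

Now let us leave the forecast and take the calculation one question at a time. We begin with who is who: partner A is `[H]/[O+]=[C-:6]\[CH:9]=[C:7]=[O:1]`, which bears O1, C6, C7 and C9, and partner B is `[CH4:4]`, which bears C4 and H4. Read partner A along its chain. The unlabelled oxygen sits on C6, C6 is joined to C9, C9 is joined to C7, and C7 carries O1. In the product, C4 hangs on C6 as a methyl group, and the former H4 sits on C7 beside O1. So two bonds form and one breaks: C4-C6 and C7-H4 are new, and C4-H4 is lost.

What do the frontier orbitals of the two partners look like? On one side stand the HOMO of partner A at -5.8 eV at B3LYP-D3(BJ)/def2-SVP and the LUMO of partner A at -1.8 eV at B3LYP-D3(BJ)/def2-SVP. Across from them stand the HOMO of partner B at -10.6 eV at B3LYP-D3(BJ)/def2-SVP and the LUMO of partner B at 1.9 eV at B3LYP-D3(BJ)/def2-SVP. Pairing them up, the gap from the HOMO of partner A to the LUMO of partner B at B3LYP-D3(BJ)/def2-SVP, 7.7 eV, is smaller than the gap from the HOMO of partner B to the LUMO of partner A at B3LYP-D3(BJ)/def2-SVP, 8.8 eV.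

Next, what kind of path connects the two ends? The calculation locates a saddle point with a single imaginary frequency of 1028i cm-1, and the path has a single stage.

So how high is the climb? For all the energies here, the level is M06-2X/def2-TZVP//B3LYP-D3(BJ)/def2-SVP in the gas phase and the energies are given in electronic energy, unless something else is named; a barrier is counted from the complex of the two partners. The climb comes out as a 49.3 kcal/mol barrier in electronic energy above the complex of the two partners at M06-2X/def2-TZVP//B3LYP-D3(BJ)/def2-SVP in the gas phase. The blind forecast of 21.0 kcal/mol for the barrier in electronic energy above the complex of the two partners at M06-2X/def2-TZVP//B3LYP-D3(BJ)/def2-SVP in the gas phase came out 28.3 kcal/mol too low. The step as a whole carries a -61.6 kcal/mol reaction energy in electronic energy between the minima at the two ends of the path at M06-2X/def2-TZVP//B3LYP-D3(BJ)/def2-SVP in the gas phase.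

Let us turn to the geometry, one bond at a time. The bond that breaks shows C4-H4 measuring 1.10 Å at the reactant end of the path and C4-H4 measuring 1.37 Å at the transition state. The new carbon-carbon bond shows C4-C6 measuring 1.50 Å at the product end of the path and C4-C6 measuring 2.38 Å at the transition state. The forecast of 2.25 Å for C4-C6 came out 0.13 Å too short, which counts as a hit. The bond that receives the hydrogen shows C7-H4 measuring 1.12 Å at the product end of the path and C7-H4 measuring 1.31 Å at the transition state. The forecast of 1.55 Å for C7-H4 came out 0.24 Å too long. Comparing the two bonds to the moving hydrogen, C4-H4 at the transition state, 1.37 Å, is longer than C7-H4, 1.31 Å.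

How does the saddle point move these atoms? Of the stretching of the three forming and breaking bonds in the imaginary mode, C4-H4 makes up 54%, and of the stretching of the three forming and breaking bonds in the imaginary mode, C7-H4 makes up 46%. Of the stretching of the three forming and breaking bonds in the imaginary mode, C4-C6 makes up 1%.

Two further measures will help you here. By bond order is meant the Wiberg bond order in the IAO basis, by charge the IAO charge, at B3LYP-D3(BJ)/def2-SVP. How is charge placed on the atoms involved? The carbon of partner B carries a charge of -0.55 e on C4 at the reactant end of the path and a charge of -0.40 e on C4 at the transition state. The carbon that receives the hydrogen carries a charge of 0.53 e on C7 at the reactant end of the path and a charge of 0.32 e on C7 at the transition state.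

Now for the bond orders. The three bonds that form or break show C4-C6 with a bond order of 0.36, C7-H4 with a bond order of 0.47 and C4-H4 with a bond order of 0.46. The chain of partner A shows C6-C9 with a bond order of 1.60, C7-C9 with a bond order of 1.19 and C7-O1 with a bond order of 1.89.

How far has each bond come? C4-C6 stands at 34% of its change in bond order, and C7-H4 stands at 52% of its change in bond order. C4-H4 stands at 53% of its change in bond order. C7-H4 is further along than C4-C6 at the transition state. The three forming and breaking bonds have made 47% of their change in bond order on average at the transition state. That brings us back to the look of the transition state you asked about: the blind forecast that the transition state would be central holds: this is a central transition state.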